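The forecaster could see the two reactants, `[H]/N=[CH:2]\[CH3:4]` and `C=C[N:8](C)[CH3:3]`, the two products, `[H]/N=[CH:2]\[N@+:8](C)(C=C)[CH2-:3]` and `[CH4:4]`, and the list of bonds that change. No energy and no geometry of the saddle point was on view. As drawn, C4 is the methyl group on the imine carbon C2, and C3 is one of the methyl carbons on the amine nitrogen N8, carrying H3. Between reactants and products N8-C2 forms and C4-C2 breaks. In the same comparison C3-H3 breaks and H3-C4 forms. The products are methane and a species with a formal positive charge on N8 and a formal negative charge on C3. The reacting atoms form a ring of five at the transition state.

The forecaster reasoned that the carbanion next to the quaternary nitrogen has no group to spread its charge. It reasoned that the product side should therefore be costly, and that the barrier would have to exceed that cost. The forecaster argued that cleaving an unactivated carbon-carbon bond at the imine carbon would be demanding. In the forecaster's view the vinyl group on the nitrogen should tie up part of the lone pair and make the attack harder. The forecaster judged that forced exchanges of single bonds of this sort should have very large barriers, and it reasoned toward a value inside that range. The forecaster concluded that a step with so costly a product should have a late transition state. On the hydrogen it thought that capture by the departing methyl might fall behind the heavy-atom changes. The forecaster expected H3 to sit somewhat closer to C4 than to C3 at the saddle point.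

The RGD1 data set gives the saddle point and the energies: electronic energies at B3LYP-D3/TZVP in the gas phase, each side as the set optimised it, each molecule on its own. Ours, on the set's geometries, are the bond orders (Wiberg, IAO basis) and the IAO charges, at B3LYP-D3(BJ)/def2-SVP. The set assigned the saddle point to this reaction with a trained classifier, and it reports no path followed from it at a DFT level.

The hydrogen is the place to look at the geometry. On the side of the nitrogen's methyl group the optimised saddle point has a C3-H3 distance of 1.35 Å at the transition state. For that bond, the forecast of 1.45 Å for C3-H3 came out 0.10 Å too long, which counts as a hit. Toward the departing methyl carbon the same structure shows an H3-C4 distance of 1.48 Å. The forecast of 1.35 Å for H3-C4 came out 0.13 Å too short, which counts as a hit. The guess that H3 would sit closer to C4 than to C3 did not hold, however: it sits closer to C3.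

The heavy atoms are next, and here the structure has an N8-C2 distance of 1.57 Å and a C4-C2 distance of 2.65 Å. The bond orders put these lengths on a common scale: the bond order of H3-C4 at the transition state, 0.43, is smaller than that of N8-C2, 0.80, and the bond order of C4-C2 at the transition state, 0.15, is smaller than that of C3-H3, 0.51. As shares of each bond's change, N8-C2 has made 88% of its change in bond order at the transition state, and C4-C2 has made 86% of its change in bond order. For the two bonds to the hydrogen, C3-H3 has made 47% of its change in bond order, and H3-C4 has made 44% of its change in bond order. Over the whole set, on average the four forming and breaking bonds stand at 66% of their change in bond order. Regarding the look of the saddle point, the blind forecast that the transition state would be late holds: the transition state is late.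

The energies remain. For the products the data set reports a reaction energy that comes to 70.2 kcal/mol. The way back has a reverse barrier above the separate products that comes to 26.3 kcal/mol. In the forward direction the calculation finds a barrier of 96.6 kcal/mol above the separate reactants. As to that height, the blind forecast of 98.0 kcal/mol for the barrier came out 1.4 kcal/mol too high, which counts as a hit.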